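`N#[C:8][C:6](=[O:1])[CH:9]=O`

How far apart are the barriers of this step at two levels of theory, where does the step stand among its class, and what allowance does a next step of that class need? The cyano group, with its carbon C8, and the formyl group, with its carbon C9, both sit on the ketone carbon C6, which bears O1. The step as drawn is `N#[C:8][C:6](=[O:1])[CH:9]=O>>[O+:1]#[C-:6].N#[C:8][CH:9]=O`. What changes in this step is this: a carbon-carbon bond forms, two carbon-carbon bonds break and a carbon-oxygen double bond becomes a triple bond; the class of this step holds steps that start from one molecule, taken from two public data sets and computed anew, that share one pattern of such changes with it. In the steps of one class the same bonds change and the same ones share an atom; the members have at most 10 non-hydrogen atoms. The reactant is a chain of three carbons, C8, C6 and C9, with two adjacent carbonyl groups at C6 and C9. C9 bears the only hydrogen of the molecule and its aldehyde oxygen; C8 is triply bonded to the nitrile nitrogen. C9-C6 breaks and C6-C8 breaks, which strips C6 of both its carbon neighbours. C6-O1 rises to a triple bond. The two atoms C6 and O1 end up as carbon monoxide, drawn with a formal positive charge on O1 and a formal negative charge on C6. The new bond is C9-C8, which links the formyl carbon directly to the cyano carbon in the second product, formyl cyanide. At the saddle point C6, C8 and C9 form a three-membered ring, and O1 lies outside it. Geometries from B3LYP-D3(BJ)/def2-SVP; on them electronic energies in the gas phase, barriers from the minimum at the reactant end of the path. Between M06-2X/def2-TZVP and ωB97M-V/def2-TZVP this step's barrier moves by +0.4 kcal/mol: from 53.6 kcal/mol to 54.0 kcal/mol. The 37 steps of its class computed alike show +1.3 kcal/mol in the median for that change, eight of ten between 0.0 kcal/mol and +2.0 kcal/mol: this step lies inside that span. Add the class's median to a barrier at M06-2X/def2-TZVP: in eight of ten or more of these steps the sum lay within 1.3 kcal/mol of the barrier at ωB97M-V/def2-TZVP; on a next step of the class allow for as much. If nothing is added, this step's barrier at M06-2X/def2-TZVP is 0.4 kcal/mol off the one at ωB97M-V/def2-TZVP; the class's median added gives a sum of 54.9 kcal/mol, 0.9 kcal/mol away: within the allowance; on this step the median added makes the miss larger, not smaller. This step is itself among the 37 steps counted.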